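Student: How high is the barrier when the cyano group in `[H]/N=C(\N)CC#N` moves from carbon to nitrogen, and what does the transition state look like?

Tutor: Let us begin with what a forecaster thought on seeing only the structures. The forecaster pictured a shift of the cyano group across the amidine, with the cyano carbon bridging the methylene carbon and the imine nitrogen. The forecaster reasoned that a four-membered arrangement would force acute angles at the migrating carbon. It reasoned that this carbon would have to be bonded at once to two atoms that are only one atom apart, so the barrier was expected to lie above that of an ordinary tautomerization. The forecaster judged reactant and product to be roughly alike in stability, so the transition state should sit in the middle of the path. Both partial bonds were expected to be stretched beyond their normal lengths. The forecaster thought that a nitrogen-carbon bond would be intrinsically the shorter kind, so the forming bond should be a little shorter than the breaking one.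

Now read the drawn structures with their labels, `[H]/[N:7]=[C:3](\N)[CH2:5][C:9]#N>>N#[C:9][NH:7][C:3](N)=[CH2:5]`. C5-C9 breaks and N7-C9 forms. The double bond drawn between N7 and C3 in the reactant is drawn between C3 and C5 in the product `[CH2:5]=[C:3](N)[NH:7][C:9]#N`. The reacting atoms N7, C3, C5 and C9 make a ring of four atoms at the transition state, and the path runs in one stage.

Geometry comes next. The bond to be made starts as no bond at all, and the optimised saddle point has N7-C9 at 1.47 Å at the transition state. On this distance, the forecast of 2.00 Å for N7-C9 was 0.53 Å too long. For reference, the finished bond shows N7-C9 at 1.34 Å at the product end of the path. The bond to be given up begins with C5-C9 at 1.46 Å at the reactant end of the path, and the saddle point has C5-C9 at 1.88 Å at the transition state. The forecast of 2.10 Å for C5-C9 was 0.22 Å too long.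

How far have the bonds come in terms of bond order? A word on definitions: charges are IAO charges and bond orders are Wiberg bond orders in the IAO basis, at B3LYP-D3(BJ)/def2-SVP. At the saddle point, N7-C9 has covered 74% of the way to its product bond order at the transition state, and C5-C9 has covered 49% of the way to its product bond order. Averaged, the two forming and breaking bonds have made 61% of their change in bond order on average. As to where the saddle point lies on the path, the blind forecast that the transition state would be central does not hold: the transition state is late.

That leaves the energies. The convention: what follows is electronic energy at ωB97M-V/def2-TZVP on geometries from B3LYP-D3(BJ)/def2-SVP in the gas phase wherever nothing else is named, with each barrier counted from the minimum at the reactant end of the path. Between the two ends the calculation finds a reaction energy of 13.1 kcal/mol in electronic energy between the minima at the two ends of the path at ωB97M-V/def2-TZVP//B3LYP-D3(BJ)/def2-SVP in the gas phase. At this level, the product lies further above the reactant than the forecaster's guess of roughly equal stability implied. The climb to the four-membered saddle point comes out as a barrier of 63.8 kcal/mol in electronic energy above the minimum at the reactant end of the path at ωB97M-V/def2-TZVP//B3LYP-D3(BJ)/def2-SVP in the gas phase. Regarding that height, the blind forecast of 43.0 kcal/mol for the barrier in electronic energy above the minimum at the reactant end of the path at ωB97M-V/def2-TZVP//B3LYP-D3(BJ)/def2-SVP in the gas phase was 20.8 kcal/mol too low.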